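`CC(=O)N(C)[C@H:4](C)[CH2:8][O:1][C:3](C)=[O:9]>>C[C:3]([OH:9])=[O:1].CC(=O)N(C)[C:4](C)=[CH2:8]`

`C[C:3](=[O:9])[O:1][CH2:8][C@H:4](C)C(F)(F)F>>C[C:3]([OH:9])=[O:1].C[C:4](C(F)(F)F)=[CH2:8]`

The two reactions shown share their class: either one, taken from left to right as drawn, is an ester pyrolysis (syn elimination of an acid from a carboxylic or carbonic ester).

The single change between the two structures is the group on C4: the acetyl(methyl)amino member carries an acetyl(methyl)amino group there, bonded through its nitrogen, and the trifluoromethyl member carries a trifluoromethyl group, bonded through its carbon. The left-hand side of each reaction holds one molecule, an acetate ester. In it, the methylene carbon C8 links C4 to the ester oxygen O1, and O1 is bonded to the carbonyl carbon C3, which is double-bonded to O9. The right-hand side holds two molecules: acetic acid, identical in both reactions, and an alkene that bears the group of its member. The bond changes are the same in both members. H4-O9 is a new bond. H4-C4 breaks, and C8-O1 breaks. C4-C8 rises to a double bond, O1-C3 rises to a double bond, and C3-O9 drops to a single bond. The changed group therefore stands directly on an atom whose bonds change, on both sides of the reaction: in the ester on C4 beside H4 and C8, in the alkene on C4 as one carbon of the new double bond.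

A difference of 1.0 kcal/mol or less is too close to call; above that, the lower reaction energy is the more negative or less positive one; a reaction energy is, for both members, the difference between the separate, relaxed molecules of the two sides, left-hand side subtracted from right-hand side; neither the level nor the medium changes: each number is a reaction energy at B3LYP-D3(BJ)/def2-SVP in the gas phase; the same structures, optimised at B3LYP-D3(BJ)/def2-SVP, are used for both kinds of energy, and the harmonic frequencies come from that level; each free energy is that of ideal gases at 1 atm and 298.15 K; two product molecules have more free motion than the one reactant had, and only the free energy counts that gain of entropy.

Taken in electronic energy, the reaction energy is 20.9 kcal/mol in the acetyl(methyl)amino member's case and 20.4 kcal/mol in the trifluoromethyl member's, 0.5 kcal/mol from each other: no lower member is named.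

For the reaction energy in free energy the calculation returns 3.3 kcal/mol for the acetyl(methyl)amino member and 4.7 kcal/mol for the trifluoromethyl member; the two differ by 1.4 kcal/mol, with the acetyl(methyl)amino member the lower.

The difference, the trifluoromethyl member's reaction energy less the acetyl(methyl)amino member's, is itself a reaction energy: that of a formal exchange, the trifluoromethyl member's reaction run forwards and the acetyl(methyl)amino member's run backwards.

The acetyl(methyl)amino member's reaction energy shifts by -17.6 kcal/mol between electronic energy and free energy; the trifluoromethyl member's shifts by -15.7 kcal/mol; with its sign, the difference is -0.5 kcal/mol before and +1.4 kcal/mol after the change, 1.9 kcal/mol apart.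

In this class, where 156 pairs of 168 reactions are counted, by size, reaction energies shift by 14.8 kcal/mol in the median and differences change by 0.5 kcal/mol; eight in ten differences change by no more than 1.0 kcal/mol; of 87 pairs with a lower member in electronic energy, that member is still the lower in free energy in 72, the other one in none, and the call is too close in 15; this pair is one of the pairs counted for the class.

For a pair of the class that was not counted, carry the difference in electronic energy over unchanged; eight times out of ten the difference in free energy lies within 1.0 kcal/mol of that; the ranking is kept in 72 of 87 ranked pairs; for a single reaction energy the median shift is 14.8 kcal/mol: at least twice a difference's 0.5 kcal/mol; what is measured is the change of the kind of energy, not the error of the harmonic treatment.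

The rule, applied to this pair, misses by 1.9 kcal/mol, outside the 1.0 kcal/mol allowed; and a ranking is possible in free energy (the acetyl(methyl)amino member lower) but not in electronic energy.

How often such an estimate holds was counted on some computed cases of the class; for further cases it may hold less often.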